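`O=C1CC[N+:1](=[CH2:4])[N-:3]1.CC(=O)O[CH:6]=[CH2:9]`

A carbonyl group sits next to N3 and an acetoxy group sits on C6 in the reaction `O=C1CC[N+:1](=[CH2:4])[N-:3]1.CC(=O)O[CH:6]=[CH2:9]>>CC(=O)O[C@H:6]1[CH2:4][N:1]2CCC(=O)[N:3]2[CH2:9]1`. The step drawn here, read from left to right, is a 1,3-dipolar cycloaddition of an azomethine imine to an alkene. The azomethine imine `[CH2:4]=[N+:1]1CCC(=O)[N-:3]1` is a five-membered ring of N1, N3, the carbonyl carbon and two methylene carbons. N1 bears the formal positive charge and a double bond to the exocyclic methylene carbon C4; N3, bonded directly to N1, bears the formal negative charge. The alkene `[CH2:9]=[CH:6]OC(C)=O` is vinyl acetate, with one hydrogen on C6 and with C9 as its terminal methylene. Two bonds form: C4-C6 joins the exocyclic carbon of the azomethine imine to the oxygen-bearing alkene carbon, and N3-C9 joins the negatively charged nitrogen to the terminal alkene carbon. C4-N1 drops to a single bond, and C6-C9 drops to a single bond. In the product `CC(=O)O[C@H:6]1[CH2:4][N:1]2CCC(=O)[N:3]2[CH2:9]1`, N1, N3, C9, C6 and C4 make up a new five-membered ring, which shares the bond between the two nitrogens with the original ring. Neither nitrogen carries a formal charge there, and C6 is a stereocentre. Every barrier is taken from the separated molecules; the structures are the gas-phase ones throughout, and a solvent model is laid on them in single-point calculations; all barriers rest on electronic energies from B3LYP-D3(BJ)/def2-SVP. The barrier of this step is 5.7 kcal/mol in the gas phase, 8.1 kcal/mol in a conductor-like polarizable continuum model of toluene; that makes a shift of +2.4 kcal/mol. Among the steps counted for the class, 222 in all, the barrier shifts by a median of +1.6 kcal/mol, in eight of ten steps by +0.8 kcal/mol to +2.6 kcal/mol; this step is one of the counted; it lies within that span. When a further step of the class is taken up, its barrier in the gas phase plus 1.6 kcal/mol stands for the one in the conductor-like model of toluene, plus or minus 1.0 kcal/mol, the span's greatest distance from the median; what the margin covers is the shift's spread among the counted steps, not a model's error; the margin of this class is larger than half of its median shift (1.0 kcal/mol against 1.6 kcal/mol): in eight of ten counted steps the barrier shifts the same way, by +0.8 kcal/mol at one end and +2.6 kcal/mol at the other. With this step's own numbers the rule reads 5.7 kcal/mol plus 1.6 kcal/mol, or 7.3 kcal/mol, beside 8.1 kcal/mol computed in the conductor-like model of toluene; the two lie 0.8 kcal/mol apart, inside the margin; with nothing added the gap would be 2.4 kcal/mol.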